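We start at the board with the groups on the reacting atoms, and here is the step as drawn: `c1ccc([CH:7]=[N+:5]=[N-:2])cc1.c1coc([C:1]#[CH:8])c1>>c1ccc([C@@H:7]2[N:5]=[N:2][CH:8]=[C:1]2c2ccco2)cc1`. C7 carries a phenyl ring and one hydrogen, and it is joined to N5, which is joined in turn to N2 at the end of the chain. C1 carries a furan ring, attached through the ring carbon next to the oxygen. C8, at the other end of the triple bond, carries only a hydrogen. The step drawn here, read from left to right, is a 1,3-dipolar cycloaddition of a diazo compound to an alkyne. Partner A is `[N-:2]=[N+:5]=[CH:7]c1ccccc1`, which bears N2, N5 and C7, and partner B is `[CH:8]#[C:1]c1ccco1`, which bears C1 and C8.

Now we mark what has to change. Two bonds form, C7-C1 and N2-C8. C7-N5 drops to a single bond, and C1-C8 drops to a double bond. The product is a ring of five atoms, with the phenyl ring on its one saturated carbon.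

What might one anticipate from these drawings alone? The forecaster pictured partner A as a reactive dipole. It reasoned that the phenyl group would narrow the frontier orbital gap of that dipole. The forecaster judged that the furyl group should activate partner B modestly. From these two groups one would expect a barrier below that of unactivated partners. The forecaster reasoned that C7 should be the most nucleophilic end of the dipole. It expected the bond from C7 to the conjugated alkyne carbon to be the more developed one. The forecaster thought the terminal nitrogen less polarizable, so the bond from N2 should stay long and trail in bond order.

Let us go to the saddle point. Charges are IAO charges and bond orders are Wiberg bond orders in the IAO basis, at B3LYP-D3(BJ)/def2-SVP. The optimised structure has 2.29 Å for C7-C1 and 2.22 Å for N2-C8 at the transition state. The forecast of 2.20 Å for C7-C1 came out 0.09 Å too short, which counts as a hit. The forecast of 2.45 Å for N2-C8 came out 0.23 Å too long. The closed ring has C7-C1 at 1.51 Å at the product end of the path and N2-C8 at 1.42 Å.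

How far has each new bond come? C7-C1 stands at 27% of its change in bond order at the transition state, and N2-C8 stands at 26% of its change in bond order. The bond order of C7-C1 at the transition state, 0.27, and that of N2-C8, 0.29, are about the same. On the progress of the two new bonds, the blind forecast that C7-C1 would be further along than N2-C8 at the transition state stays open: the calculation does not settle it. Along the dipole and the alkyne we find C7-N5 with a bond order of 1.28 at the transition state, C1-C8 with a bond order of 2.45 and N2-N5 with a bond order of 2.27. Where does this place the saddle point on the path? The transition state is early, and the path has a single stage.

Which partner gives electrons? Partner A has given up 0.11 e of charge at the transition state, and partner B has taken up 0.11 e of charge at the transition state.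

Now we ask how high the climb is. Unless something else is named, an energy here is an electronic energy with zero-point energy at ωB97M-V/def2-TZVP on geometries from B3LYP-D3(BJ)/def2-SVP in the gas phase and a barrier is counted from the separated molecules. For this step the calculation gives a barrier that comes to 14.7 kcal/mol above the separated molecules, in electronic energy with zero-point energy at ωB97M-V/def2-TZVP//B3LYP-D3(BJ)/def2-SVP in the gas phase. The blind forecast of 18.0 kcal/mol for the barrier in electronic energy with zero-point energy above the separated molecules at ωB97M-V/def2-TZVP//B3LYP-D3(BJ)/def2-SVP in the gas phase came out 3.3 kcal/mol too high. And where does the step end? It ends at a reaction energy that comes to -51.9 kcal/mol between the separate, relaxed molecules of the two sides, in electronic energy with zero-point energy at ωB97M-V/def2-TZVP//B3LYP-D3(BJ)/def2-SVP in the gas phase.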